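Which bonds change in this step, and what molecule stands on each side of it? Start with the drawing, which puts the groups on the reacting atoms: `Fc1cccc([N+:2]([CH-:1][CH:4]=[CH2:9])=[CH2:7])c1>>Fc1cccc([N:2]2[CH:1]=[CH:4][CH2:9][CH2:7]2)c1`. The step drawn here, read from left to right, is a 1,5-electrocyclisation of a C-vinyl azomethine ylide.

On the left, N2 bears a formal positive charge and has three partners: a benzene ring with a fluorine meta to N2, the methylene carbon C7 through a double bond, and C1 through a single bond. C1 bears a formal negative charge and one hydrogen, and its other partner is C4. C4 also has one hydrogen and is doubly bonded to C9, a methylene end. The left side is an open-chain ylide, and C7 and C9 are its two methylene ends.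

On the right stands a neutral molecule with a five-membered ring, made of N2, C1, C4, C9 and C7 in that order. The new bond is C7-C9, between the two methylene carbons, and the drawing shows no atom pair parted. C1-C4 rises to a double bond. C4-C9 drops to a single bond. N2-C7 drops to a single bond. The formal charges on N2 and C1 are gone on this side.

A reaction energy is the difference between the reactant and the product, each at its lowest located minimum; electronic energies in the gas phase are used throughout; the geometries come from B3LYP-D3(BJ)/def2-SVP and stay the same at both levels. The reaction energy of this step is -44.0 kcal/mol at B3LYP-D3(BJ)/def2-SVP, -50.2 kcal/mol at ωB97M-V/def2-TZVP: the reaction energy shifts by -6.2 kcal/mol. Within the class, over 124 counted steps, the same change of level shifts the reaction energy by -6.4 kcal/mol in the median, by -8.1 kcal/mol to -3.9 kcal/mol in eight of ten; this step is among those counted and lies inside that span. As to a further step of the class, its reaction energy at B3LYP-D3(BJ)/def2-SVP less 6.4 kcal/mol stands for the one at ωB97M-V/def2-TZVP; 2.5 kcal/mol is the margin, as far as that span reaches from the median; the margin tells how well the one level can stand in for the other in this class, not how accurate either is. Worked on this step, -44.0 kcal/mol less 6.4 kcal/mol makes -50.4 kcal/mol, against -50.2 kcal/mol at ωB97M-V/def2-TZVP, a gap of 0.2 kcal/mol, inside the margin.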